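`c1cc([C@H:2]([CH:5]=[CH2:9])[S:4][C:6]#[N:8])ccn1>>c1cc(/[CH:2]=[CH:5]/[CH2:9][N:8]=[C:6]=[S:4])ccn1`

`C1CCC([C@@H:2]([CH:5]=[CH2:9])[S:4][C:6]#[N:8])C1>>C1CCC(/[CH:2]=[CH:5]/[CH2:9][N:8]=[C:6]=[S:4])C1`

As drawn, from left to right, either reaction is a [3,3]-sigmatropic rearrangement of an allylic cyanate or thiocyanate to an isocyanate or isothiocyanate.

In both the 4-pyridyl member and the cyclopentyl member the reacting atoms are the same and carry the same labels. C2 bears one hydrogen, a vinyl group made up of C5 and C9, and the sulfur atom S4. S4 is bonded in turn to C6, which is joined to N8 by a triple bond. Each reactant is an allylic thiocyanate with a stereocentre at C2. In both reactions N8-C9 forms, joining the cyano nitrogen to the terminal vinyl carbon, and S4-C2 breaks. In the same step C2-C5 rises to a double bond, C5-C9 drops to a single bond, C6-S4 rises to a double bond, and the triple bond N8-C6 becomes a double bond. At the transition state of each reaction the reacting atoms form a ring of six atoms. The one group that differs stands directly on C2, an atom of the bond that breaks. The 4-pyridyl member has a pyridine ring there, attached through the carbon opposite its nitrogen; the cyclopentyl member has a saturated ring of five carbon atoms. Each product is an allylic isothiocyanate in which N8 is bonded to the methylene carbon C9, and the group remains on C2, now a carbon of a trans double bond.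

Each structure is optimised at B3LYP-D3(BJ)/def2-SVP, and the harmonic frequencies are computed on it at the same level; no lower barrier is named where the two lie within 1.0 kcal/mol; the barriers are given at B3LYP-D3(BJ)/def2-SVP, in the gas phase, all of them; either member's barrier starts from the reactant at its lowest located minimum; 298.15 K and 1 atm, ideal gas, are the conditions of the free energies.

For the 4-pyridyl member the barrier in electronic energy is 12.7 kcal/mol, for the cyclopentyl member it is 16.3 kcal/mol, a gap of 3.6 kcal/mol with the 4-pyridyl member as the lower.

In free energy, the 4-pyridyl member has a barrier of 13.5 kcal/mol and the cyclopentyl member one of 17.1 kcal/mol: the two lie 3.6 kcal/mol apart, and the 4-pyridyl member has the lower barrier.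

The 4-pyridyl member's barrier moves by +0.8 kcal/mol from electronic energy to free energy, the cyclopentyl member's by +0.8 kcal/mol; the gap, the cyclopentyl member's barrier less the 4-pyridyl member's, stays at +3.6 kcal/mol: unchanged to the tenth.

Taking the counted pairs of the class together, 206 pairs of 148 reactions, the sizes of the moves have these medians: 0.6 kcal/mol for a barrier, 0.4 kcal/mol for a gap; for eight of ten gaps the move is 1.1 kcal/mol or less; of the 141 pairs whose gap is called in electronic energy, the order in free energy is the same in 125, the reverse in none and too close to call in 16; this pair is among those counted.

Turning to a further pair of the class, the gap in free energy is usually found within 1.1 kcal/mol of the gap in electronic energy; a barrier by itself moves by 0.6 kcal/mol in the median, more than a gap (0.4 kcal/mol) but less than twice as far; what is counted is what the change of the kind of energy does to a pair's gap, not the error of the harmonic treatment.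

For this pair the gap's move is 0.0 kcal/mol: within the 1.1 kcal/mol that covers eight cases of ten; and the order stands: the lower barrier is the 4-pyridyl member's in electronic energy and in free energy.

How often such an estimate holds was counted on some computed cases of the class; for further cases it may hold less often.

With the geometries unchanged, a better level, ωB97M-V/def2-TZVP, gives electronic barriers of 23.1 kcal/mol for the 4-pyridyl member and 24.8 kcal/mol for the cyclopentyl member.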